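The bonds to be made and broken are read from the labelled reaction `O=[C:4]=[CH:7]Cl.C1CO[CH:2]=[CH:3]C1>>O=[C:4]1[C@@H:7](Cl)[C@@H:2]2OCCC[C@H:3]12`. The step drawn here, read from left to right, is a [2+2] cycloaddition of a ketene with an alkene to a cyclobutanone. The left side holds two molecules. One is chloroketene, `O=[C:4]=[CH:7]Cl`, an open chain in which C4 carries a double bond to oxygen and a double bond to C7. The other is dihydropyran, `C1CO[CH:2]=[CH:3]C1`, a six-membered ring with one ring oxygen and one double bond, which joins C2 and C3. The right side holds one molecule, `O=[C:4]1[C@@H:7](Cl)[C@@H:2]2OCCC[C@H:3]12`, a bicyclic ketone in which a four-membered ring and a six-membered ring share one edge. C7-C2 is a new bond, and C4-C3 is a new bond. C7-C4 drops to a single bond, and C3-C2 drops to a single bond; the latter is the shared edge of the product. On the ketene, C7 bears the chlorine and a hydrogen, and C4 bears the oxygen and becomes the ketone carbon. On the ring partner, C2 bears the ring oxygen and C3 bears a ring methylene group, and each of the two also bears a hydrogen. The chlorine-bearing carbon is thereby bonded to the oxygen-bearing carbon, and the carbonyl carbon to C3. In the product, C7, C2 and C3 are stereocentres, each drawn with a defined configuration. Each reaction energy is the difference between the separate, relaxed molecules of the two sides: what the product side has, less what the reactant side has; throughout this class two molecules become one; the geometries, the harmonic frequencies and the energies all come from one level, B3LYP-D3(BJ)/def2-SVP in the gas phase; 298.15 K, every species an ideal gas at 1 atm. The correction of this step is +16.8 kcal/mol: its reaction energy is -30.6 kcal/mol in electronic energy and -13.8 kcal/mol in free energy. Two molecules end as one, so free motion has turned into vibration: the entropy term alone comes to +14.2 kcal/mol; the rest of the correction, +2.6 kcal/mol, is zero-point energy and thermal enthalpy. Across all classes, over 22,021 computed steps in which two molecules become one (none larger than 28 non-hydrogen atoms), the middle one of the corrections is +18.1 kcal/mol; four in five stay between +16.1 kcal/mol and +19.7 kcal/mol; for a step whose class is not counted, that gives: electronic reaction energy plus 18.1 kcal/mol, margin 2.0 kcal/mol. That count is mostly of cycloadditions, though, and a whole class of any kind can lie outside its margin, often at about 15 kcal/mol. Counting this class alone, 85 steps give a median correction of +17.1 kcal/mol, four in five between +16.0 kcal/mol and +18.3 kcal/mol; this step's own correction lies inside that range. The class's rule gives a further step's reaction energy in free energy as its electronic reaction energy plus 17.1 kcal/mol, give or take 1.2 kcal/mol, as far as that range reaches from the median; the margins told here describe the correction's spread, not the reaction energy's accuracy. On this step the coarser rule gives -12.5 kcal/mol against -13.8 kcal/mol computed: 1.3 kcal/mol apart, inside the coarser rule's margin of 2.0 kcal/mol. With the class known, -30.6 kcal/mol plus 17.1 kcal/mol comes to -13.5 kcal/mol, which leaves 0.3 kcal/mol to the computed -13.8 kcal/mol, inside the class's margin of 1.2 kcal/mol; on this step the class's rule is the closer of the two.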